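`F/[CH:7]=[CH:9]/[CH:5]=[CH2:4].Clc1ccccc1[CH:6]=[O:2]`

The single change sits on C6, the carbon of the aldehyde: a 2-chlorophenyl group in one member, a difluoromethyl group in the other. The diene `C=C/C=C/F` is common to both, and the two reactions as drawn are `F/[CH:7]=[CH:9]/[CH:5]=[CH2:4].Clc1ccccc1[CH:6]=[O:2]>>F[C@@H:7]1[CH:9]=[CH:5][CH2:4][O:2][C@H:6]1c1ccccc1Cl` and `F/[CH:7]=[CH:9]/[CH:5]=[CH2:4].FC(F)[CH:6]=[O:2]>>FC(F)[C@H:6]1[C@H:7](F)[CH:9]=[CH:5][CH2:4][O:2]1`. In each, two bonds form, C7-C6 and C4-O2, and they close a ring of six atoms. C6-O2, C7-C9 and C5-C4 each drop to a single bond, and C9-C5 rises to a double bond. The varied group stands directly on C6, an atom that gains a bond. What does the exchange do to the barrier? How long is each new bond at the transition state, what charge sits on C6, and where does the step end?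

Unless something else is named, an energy here is an electronic energy at ωB97M-V/def2-TZVP on geometries from B3LYP-D3(BJ)/def2-SVP in the gas phase and a barrier is counted from the separated molecules. Each member's transition state is the exo one; the endo paths are not compared here. Across the pair, going from the 2-chlorophenyl member to the difluoromethyl member lowers the barrier in electronic energy above the separated molecules at ωB97M-V/def2-TZVP//B3LYP-D3(BJ)/def2-SVP in the gas phase by 4.9 kcal/mol, from 27.6 kcal/mol to 22.7 kcal/mol.

Now the two transition states. The bond orders are of Wiberg's kind, in the IAO basis and the charges are IAO charges, at B3LYP-D3(BJ)/def2-SVP. The bond to ask about now is C7-C6, which joins the altered carbon to C7, the carbon that bears fluorine. The optimised structures have C7-C6 at 2.13 Å at the transition state of the 2-chlorophenyl member and C7-C6 at 2.10 Å at the transition state of the difluoromethyl member. Then comes C4-O2, which joins the methylene end of the diene to the oxygen on C6. In the calculation, C4-O2 at the transition state of the 2-chlorophenyl member, 1.92 Å, is shorter than that bond at the transition state of the difluoromethyl member, 2.04 Å.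

How evenly do the two new bonds change in the 2-chlorophenyl member? There, C4-O2 and C7-C6 are about equally far along at the transition state of the 2-chlorophenyl member. And where does each saddle point stand along its path? In the computed structures, the transition state of the 2-chlorophenyl member is central, and the transition state of the difluoromethyl member is early.

On the altered carbon itself, the charge on C6 at the transition state of the difluoromethyl member, 0.10 e, is more negative than that at the transition state of the 2-chlorophenyl member, 0.13 e. At the atoms of the new bonds, the two members are about the same in the charge on C7, the charge on C4 and the charge on O2, all at the transition state.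

Where does the step end? On the product side, the reaction energy in electronic energy between the separate, relaxed molecules of the two sides at ωB97M-V/def2-TZVP//B3LYP-D3(BJ)/def2-SVP in the gas phase for the 2-chlorophenyl member, -25.3 kcal/mol, is higher than that for the difluoromethyl member, -32.1 kcal/mol. A further comparison of barriers remains: the barrier in electronic energy above the separated molecules at B3LYP-D3(BJ)/def2-SVP in the gas phase for the difluoromethyl member, 15.2 kcal/mol, is lower than that for the 2-chlorophenyl member, 21.6 kcal/mol.

How does the barrier go with the C4-O2 distance at the transition state?

In this pair the lower barrier in electronic energy above the separated molecules at ωB97M-V/def2-TZVP//B3LYP-D3(BJ)/def2-SVP in the gas phase goes with the longer C4-O2 distance at the transition state.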